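The fluoro member: `C[C:5]1=[C:2](F)[CH2:1][S:8](=O)(=O)[CH2:9]1>>C[C:5]([C:2](F)=[CH2:1])=[CH2:9].O=[S:8]=O`. The 2-chlorophenyl member: `C[C:5]1=[C:2](c2ccccc2Cl)[CH2:1][S:8](=O)(=O)[CH2:9]1>>C[C:5]([C:2](c1ccccc1Cl)=[CH2:1])=[CH2:9].O=[S:8]=O`.

As drawn, from left to right, either reaction is a cheletropic loss of sulfur dioxide from a 3-sulfolene to a diene.

The single change between the two structures lies at C2: the fluoro member carries a fluorine atom there, and the 2-chlorophenyl member carries a benzene ring bonded to C2 through one ring carbon, with chlorine on the ring carbon next to that one. Each reactant is a five-membered ring made of C1, C2, C5, C9 and S8. S8 bears two oxygen atoms and is bonded to the methylene carbons C1 and C9. C2 and C5 are joined by the double bond of the ring, and C5 bears a methyl group. In each reaction two bonds break, C1-S8 and C9-S8, and S8 leaves with its two oxygen atoms as sulfur dioxide. The four ring carbons stay joined as a chain: C1-C2 rises to a double bond, C5-C9 rises to a double bond, and C2-C5 drops to a single bond. The changed group sits on C2, which loses no neighbour of its own and stands next to C1, an atom that loses its bond to S8. In the diene product C1 and C9 are the methylene ends, C2 and C5 are the inner carbons, the methyl group remains on C5 and the changed group remains on C2.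

Both levels use one set of geometries, optimised at B3LYP-D3(BJ)/def2-SVP; the numbers compared are electronic energies in the gas phase; which barrier is the lower is said only for gaps over 1.0 kcal/mol; both members' barriers are counted from the reactant at its lowest located minimum.

At B3LYP-D3(BJ)/def2-SVP one finds a barrier of 20.0 kcal/mol for the fluoro member and of 19.9 kcal/mol for the 2-chlorophenyl member, a gap of 0.1 kcal/mol: too close to call.

At ωB97M-V/def2-TZVP the barrier is 33.9 kcal/mol for the fluoro member and 35.0 kcal/mol for the 2-chlorophenyl member; between the two lies a gap of 1.1 kcal/mol, the fluoro member being the lower.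

From B3LYP-D3(BJ)/def2-SVP to ωB97M-V/def2-TZVP the fluoro member's barrier moves by +13.9 kcal/mol and the 2-chlorophenyl member's by +15.1 kcal/mol: the gap (the 2-chlorophenyl member's barrier less the fluoro member's) goes from -0.1 kcal/mol to +1.1 kcal/mol and so moves by 1.2 kcal/mol.

Among 397 counted pairs that 293 reactions of the class form, a barrier's move has a median size of 13.9 kcal/mol, a gap's move one of 0.6 kcal/mol, and eight of ten gaps move by no more than 1.1 kcal/mol; where the gap is called at B3LYP-D3(BJ)/def2-SVP, in 225 pairs, the order holds at ωB97M-V/def2-TZVP in 188, turns in none and is too close to call in 37; this pair is among those counted.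

As for a further pair of this class, the gap at ωB97M-V/def2-TZVP is usually found within 1.1 kcal/mol of the gap at B3LYP-D3(BJ)/def2-SVP; the barriers themselves move at least twice as far: 13.9 kcal/mol in the median against 0.6 kcal/mol; how true either level is lies outside these numbers.

This pair's gap moves by 1.2 kcal/mol, beyond the allowance of 1.1 kcal/mol; at B3LYP-D3(BJ)/def2-SVP the two are too close to call; at ωB97M-V/def2-TZVP the fluoro member has the lower barrier.

How often such an estimate holds was counted on some computed cases of the class; for further cases it may hold less often.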